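Both reacting carbons are carbonyl carbons, each with a hydroxyl group, and one oxygen bridges the two: `O=[C:3](O)[O:9][C:6](=O)[OH:2]>>O=[C:6]=[O:9].O=[C:3](O)[OH:2]`. In this step a carbon-oxygen bond forms, two carbon-oxygen bonds break and a carbon-oxygen single bond becomes a double bond; the steps of its class, steps that start from one molecule, taken from two public data sets and computed anew, all share this pattern of bonds between the same elements. The sorting looks at the changing bonds and at which of them share an atom, at nothing beyond in the molecule; the members hold up to 10 non-hydrogen atoms. The reactant is dicarbonic acid, two carbonic acid units that share O9. C3 carries a doubly bonded oxygen, a hydroxyl group and O9. C6 carries a doubly bonded oxygen, O9 and the hydroxyl group whose oxygen is O2. O9 is the one atom bonded to both carbons, and it bears no hydrogen. The two carbons have no direct bond. Nothing but oxygen sits on either carbon, so the whole molecule is two carbons, five oxygens and two hydrogens. C6-O2 breaks and C3-O2 forms, which puts the hydroxyl group of O2 on C3. C3-O9 breaks as well, and C6-O9 rises to a double bond. At the saddle point C3, O9, C6 and O2 form a ring of four atoms. The one molecule gives two: carbon dioxide, with C6 bearing two doubly bonded oxygens, and carbonic acid, with O2 as the new hydroxyl group on C3. The two barriers are taken from the minimum at the reactant end of the path; one level serves throughout, B3LYP-D3(BJ)/def2-SVP in the gas phase, for geometries and harmonic frequencies too; in this class one molecule passes through the saddle point. The energy that vibrations keep at absolute zero, the zero-point energy, differs between starting point and saddle point: that difference is added to the electronic barrier. For this step the calculation gives 41.2 kcal/mol in electronic energy and 39.1 kcal/mol with zero-point energy: its correction is -2.1 kcal/mol. 110 steps counted for the class: a median correction of -2.7 kcal/mol, four in five between -3.4 kcal/mol and -1.6 kcal/mol; this step's correction lies inside that range. With 2.7 kcal/mol taken off, the electronic barrier met the barrier with zero-point energy within 1.1 kcal/mol in at least four of five counted steps; the same serves for a further step of the class. For this step the median correction gives 38.5 kcal/mol, the computed barrier 39.1 kcal/mol: a gap of 0.6 kcal/mol, inside the margin.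

How often such an estimate holds was counted on some computed cases of the class; for further cases it may hold less often.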